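`C1CC1[N+:6](=[CH2:1])[O-:9].Fc1ccc([C:2]#[CH:8])cc1`

Five atoms make up the ring in which the bonds change: C1, N6, O9, C2 and C8. The reaction as drawn is `C1CC1[N+:6](=[CH2:1])[O-:9].Fc1ccc([C:2]#[CH:8])cc1>>Fc1ccc([C:2]2=[CH:8][CH2:1][N:6](C3CC3)[O:9]2)cc1`. As drawn, from left to right, this step is a 1,3-dipolar cycloaddition of a nitrone to an alkyne.

In the nitrone, N6 bears the formal positive charge and carries the cyclopropyl group, a double bond to the methylene carbon C1, and O9, which bears the formal negative charge. In the alkyne, C2 carries the fluorophenyl group, and C8 is the terminal carbon with its one hydrogen. The three atoms C1, N6 and O9 form one unit, and the two atoms C2 and C8 form the other. Each new bond joins an end of the first unit to an end of the second, so a ring closes.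

Two bonds form: C1-C8 joins the methylene carbon to the terminal alkyne carbon, and O9-C2 joins the oxygen to the carbon that bears the fluorophenyl group. C1-N6 drops to a single bond, and C8-C2 drops to a double bond. The product as drawn is a five-membered ring with no formal charges, in which N6 keeps the cyclopropyl group and is bonded to O9. The drawing shows the two ends of the step and leaves the course between them open; for that course the calculation is the source.

The level is B3LYP-D3(BJ)/def2-SVP in the gas phase, the energies are given in electronic energy and a barrier is counted from the complex of the two partners, unless something else is named. By bond order is meant the Wiberg bond order in the IAO basis.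

The atoms to look at are C1 and C8, then O9 and C2: the point at 25% of the stretch of the path in which the bonds change has an electronic energy at B3LYP-D3(BJ)/def2-SVP in the gas phase of 13.1 kcal/mol above the complex of the two partners, with 2.26 Å for C1-C8 (bond order 0.23), 2.38 Å for O9-C2 (0.15).

How high is the transition state? The path itself has a barrier of 14.5 kcal/mol in electronic energy above the complex of the two partners at B3LYP-D3(BJ)/def2-SVP in the gas phase, and beside it stands a barrier of 18.1 kcal/mol in electronic energy above the complex of the two partners at ωB97M-V/def2-TZVP//B3LYP-D3(BJ)/def2-SVP in the gas phase.

Where on the path does the transition state lie? The transition state comes at 36% of the stretch of the path in which the bonds change.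

How much of the bond change has been made there? The two forming bonds have made 31% of their change in bond order at the transition state, on average: by that measure (under 40% early, over 60% late) it is early; where it lies on the way, in per cent of the stretch, is another measure.

Do C1-C8 and O9-C2 change together or one after the other? Along the path C1-C8 changes before O9-C2. On the same stretch, C1-C8 reaches half of its change at 42% of the stretch of the path in which the bonds change, and O9-C2 reaches half of its change at 64% of that stretch.

Once more the atoms to look at are C1 and C8, then O9 and C2: the point at 97% of the stretch of the path in which the bonds change has an electronic energy at B3LYP-D3(BJ)/def2-SVP in the gas phase of 27.4 kcal/mol below the complex of the two partners, with 1.53 Å for C1-C8 (bond order 0.99), 1.50 Å for O9-C2 (0.92).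

From the point at 97% of that stretch the energy has 13.6 kcal/mol yet to fall to the minimum at the product end of the path. The step has a reaction energy of -41.0 kcal/mol in electronic energy between the minima at the two ends of the path at B3LYP-D3(BJ)/def2-SVP in the gas phase.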